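How high is the barrier of the step we have on the board today? Let us write it out, with three partners on the left: `c1n(/C=C2\C[C@]2(F)C[OH:6])c([nH]c(c1C)=O)=O.c1[n+:4](ccc(N(C)C)c1)[C:3](=O)C.C(C(C)C)(=O)[O-:8]>>c1(c([nH]c(n(/C=C2\C[C@@]2(C[O:6][C:3](C)=O)F)c1)=O)=O)C.[OH:8]C(C(C)C)=O.c1cc(N(C)C)cc[n:4]1`. The change drawn is an acyl transfer from an acyl pyridinium ion to an alcohol, with a carboxylate taking the proton.

We read the left side slowly. In the substrate, a fluorine sits on a carbon of a three-membered ring, and that carbon also bears a methylene group carrying a hydroxyl group. Another carbon of the ring carries a double bond out of the ring, and the alkene carbon beyond it holds a nitrogen of a six-membered ring with two carbonyl groups. O6 is the hydroxyl oxygen, and H6 is its hydrogen. In the acetyl dimethylaminopyridinium, C3 is the acetyl carbonyl carbon. It is bonded to N4, the ring nitrogen with the formal positive charge, and the dimethylamino group stands opposite N4 on that ring. O8 is an oxygen of the isobutyrate, which carries the formal negative charge.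

Now we compare the two sides of the arrow. O6-C3 forms and C3-N4 breaks. O6-H6 breaks and H6-O8 forms.

That gives us questions for the transition state. How close is O6 to C3, and how much of C3-N4 remains? Where does H6 sit between O6 and O8? The saddle point shows O6-C3 at 1.92 Å and H6-O8 at 1.27 Å and C3-N4 at 1.54 Å and O6-H6 at 1.15 Å. Beside that picture we set the reactant, with C3-N4 at 1.47 Å in the path's first minimum and O6-H6 measuring 1.00 Å at the reactant end. In the product we find O6-C3 at 1.37 Å at the path's product end and H6-O8 measuring 0.98 Å in the path's last minimum.

How far has each bond changed in the picture at the transition state? GFN2-xTB provided the bond orders, of Wiberg's kind. Around C3, the computation finds an O6-C3 bond order of 0.32 at the saddle point and a C3-N4 bond order of 0.82. Around H6, we read an O6-H6 bond order of 0.46 and an H6-O8 bond order of 0.37.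

We come back to our opening question, and we add one more: where do the products lie? Both geometries and energies were produced by OrbMol v2, which is a neural network potential. The potential mimics ωB97M-V with def2-TZVPD. A small network taught on similar steps at the potential's target DFT level corrected each electronic energy. For the energies, counting starts at the minimum at the start of the path, in gas-phase electronic energy; at the start of the path the molecules lie together as one complex. The calculation finds a 6.4 kcal/mol barrier. For the step as a whole, we have a reaction energy of -16.0 kcal/mol from one end of the path to the other, where the products lie together as one complex. One conformer and arrangement of the partners was followed, and a lower one is not ruled out. The electronic energies hold no zero-point energy, and a hydrogen moves in this step. At the end of this path the pyridine has left the carbon; a shallow tetrahedral adduct on the way is not ruled out at the reference level.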